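Let us start with what sits on the board. In `[CH:6]#[N+:2][CH2-:9]` the chain runs C6, N2, C9: C6 carries one hydrogen and is triply bonded to N2, N2 has the formal positive charge, and C9 is a methylene end with the formal negative charge. In `CO/[CH:3]=[CH:8]/C` the double bond joins C3 and C8. C3 carries the methoxy group and C8 carries the methyl group.

We have two ends on one molecule and two ends on the other, and we can pair them in two ways. Take path 2 as `[CH:6]#[N+:2][CH2-:9].CO/[CH:3]=[CH:8]/C>>CO[C@H:3]1[CH:6]=[N:2][CH2:9][C@@H:8]1C`: C6-C3 forms and C9-C8 forms, which gives `CO[C@H]1C=NC[C@@H]1C`. Now take path 1 as `[CH:6]#[N+:2][CH2-:9].CO/[CH:3]=[CH:8]/C>>CO[C@H:3]1[CH2:9][N:2]=[CH:6][C@@H:8]1C`: C6-C8 forms and C9-C3 forms, which gives `CO[C@H:3]1[CH2:9][N:2]=[CH:6][C@@H:8]1C`. On both paths C3-C8 drops to a single bond and C6-N2 drops from a triple to a double bond. Each product is drawn with a five-membered ring. On path 2 the methoxy-bearing carbon C3 is bonded to C6, and on path 1 it is bonded to C9.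

What would we look for from the drawings alone? The forecaster reasoned that the methoxy group on C3 would push electron density onto C8. It expected the decisive contact to be the empty orbital on C6 against a filled orbital polarized toward C8. The forecaster argued that C6 reaching for C8 would leave positive character on C3, where the oxygen lone pair could stabilize it. The carbanionic C9 would then close onto that electron-poor C3. Path 2 would set both new bonds against the natural polarization of the partners. The forecaster expected that path 1 would have the lower barrier.

Barriers are counted from the separated molecules; unless something else is named they are given in electronic energy, in the gas phase, at ωB97M-V/def2-TZVP//B3LYP-D3(BJ)/def2-SVP. On the two barriers, the blind forecast that path 1 would have the lower barrier does not hold: the barrier in electronic energy above the separated molecules at ωB97M-V/def2-TZVP//B3LYP-D3(BJ)/def2-SVP in the gas phase on path 1, 13.4 kcal/mol, and that on path 2, 12.8 kcal/mol, are about the same. Put as a gap, the barrier in electronic energy above the separated molecules at ωB97M-V/def2-TZVP//B3LYP-D3(BJ)/def2-SVP in the gas phase of path 2 and that of path 1 lie 0.6 kcal/mol apart, which counts as about the same. Path 2 and path 1 lie too close to name a winner.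

What do the two transition states look like, then? By bond order is meant the Wiberg bond order in the IAO basis, by charge the IAO charge, at B3LYP-D3(BJ)/def2-SVP. Where do they stand along the way from the reactants to the ring? The transition state is early in both paths. How do the two new bonds share the work at each saddle point? At the transition state of path 2, C9-C8 and C6-C3 are about equally far along, and C9-C3 and C6-C8 are about equally far along at the transition state of path 1. The two paths are about the same in the mean share of their change in bond order that the two forming bonds have made, the charge on C6 and the synchronicity, all at the transition state.

We can give our attention to the individual atoms now, starting at the methylene end. The charge on C9 at the transition state of path 2, -0.21 e, is more positive than that at the transition state of path 1, -0.24 e. At the two carbons of the former double bond, path 2 has C3 with a charge of 0.06 e at the transition state of path 2 beside C8 with a charge of -0.22 e. Path 1 has C3 with a charge of 0.02 e at the transition state of path 1 beside C8 with a charge of -0.19 e.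

Now we go on to the two rings at the end of each path. The reaction energy in electronic energy between the separate, relaxed molecules of the two sides at ωB97M-V/def2-TZVP//B3LYP-D3(BJ)/def2-SVP in the gas phase on path 1, -72.9 kcal/mol, is lower than that on path 2, -71.4 kcal/mol. One more pair of barriers remains for the board. The barrier in electronic energy above the separated molecules at B3LYP-D3(BJ)/def2-SVP in the gas phase on path 1, 10.6 kcal/mol, and that on path 2, 10.2 kcal/mol, are about the same.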